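I begin with the drawing: `Cc1cn([C@H]2C[C@H:2](NC(=O)CC(=O)O)[C@@H](CO)O2)c(=O)[nH]c1=O.O=C1c2ccccc2C(=O)[N:1]1[O:8]>>Cc1cn([C@H]2C[C:2](NC(=O)CC(=O)O)[C@@H](CO)O2)c(=O)[nH]c1=O.O=C1c2ccccc2C(=O)[N:1]1[OH:8]`. C2 is the carbon that bears H2. It also carries an amide nitrogen and two ring carbons. The acyl chain on that nitrogen carries a carboxylic acid. One ring neighbour of C2 is a methylene carbon. The other bears the hydroxymethyl group and the ring oxygen. That ring has five atoms. On the other side I have the phthalimide oxyl. O8 sits on N1 and carries the unpaired electron. N1 stands between two carbonyl groups. Their imide ring has five atoms too and is fused to a benzene ring.

What must change? I commit to this: C2-H2 breaks. H2-O8 forms.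

As drawn, the step is a hydrogen atom transfer to the phthalimide N-oxyl radical.

Before any numbers, I retell the blind forecast. The forecaster was shown the drawings, the changing bonds, the method and what was asked, and no number. The forecaster reasoned that the nitrogen lone pair would give the radical on C2 some stabilisation. It reasoned that the amide carbonyl would tie up part of that lone pair. The forecaster expected the bond being broken to be about equal to the new oxygen-hydrogen bond or a little stronger. The step should be close to thermoneutral. The forecaster judged the oxyl to be strongly electrophilic. It expected polar character at the saddle point to keep the intrinsic barrier down. Reorganising the ring and the amide should add some cost. For such a transfer the forecaster expected H2 to sit almost centrally. It reasoned that the bond to oxygen would be the shorter of the two.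

Now I go through the structures one at a time. On the reactant side I find C2-H2 measuring 1.09 Å in the path's first minimum and an N1-O8 distance of 1.25 Å in the path's first minimum.

The transition state shows 1.22 Å for H2-O8 and 1.32 Å for C2-H2 in the transition state. Beside these stands an N1-O8 distance of 1.32 Å in the transition structure. The forecast of 1.22 Å for H2-O8 is exactly the calculated value. The forecast of 1.28 Å for C2-H2 is 0.04 Å shorter than the calculated value.

In the product I read an H2-O8 distance of 0.98 Å in the path's last minimum and an N1-O8 distance of 1.36 Å at the product end.

I turn to the energies. Gas-phase free energy (Grimme's treatment of low modes, at 298 K and 1 atm) is meant, counted from the partners' complex. Both energies and geometries were taken from the neural network potential OrbMol v2. The potential stands in for ωB97M-V with def2-TZVPD. Each electronic energy includes a correction from a small network taught on like steps at the potential's target DFT level.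

The climb comes out as an activation barrier of 18.3 kcal/mol. The blind guess of 12.0 kcal/mol for the barrier lies 6.3 kcal/mol under the calculated value. The step closes with a 2.9 kcal/mol reaction energy between the path's two minima, the products lying together as one complex. The barrier is counted from one conformer and arrangement of the partners, and a lower one may exist. A hydrogen bond that is not drawn joins the former H2 to a carbonyl oxygen (three bonds from C2) at the end. The thermal terms stem from the potential without the correction.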